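Two bonds have to be made in `COC(=O)C[N+:5](=[CH2:1])[O-:9].CO[CH:8]=[CH2:3]>>COC(=O)C[N:5]1[CH2:1][CH2:3][C@@H:8](OC)[O:9]1`: C1-C3 and O9-C8. The drawing shows no bond that breaks; C1-N5 and C3-C8 each drop to a single bond. In `[CH2:1]=[N+:5]([O-:9])CC(=O)OC`, N5 carries the formal positive charge and O9 the formal negative charge. C1 is the methylene end doubly bonded to N5, and a methylene link joins N5 to the ester group. In `[CH2:3]=[CH:8]OC`, C8 bears the methoxy group and C3 is the methylene end of the alkene. The labels fix the connections: C1 joins C3 and O9 joins C8, so the carbon with the methoxy group ends up bonded to O9, and C3 ends up between C1 and C8. The drawn product `COC(=O)C[N:5]1[CH2:1][CH2:3][C@@H:8](OC)[O:9]1` holds a ring of five atoms, in the sequence N5, C1, C3, C8, O9, closed by the bond from O9 back to N5. In that ring, N5 and O9 carry no formal charge, N5 keeps the arm with the ester group, and C8 is a stereocentre as drawn. As drawn, from left to right, this step is a 1,3-dipolar cycloaddition of a nitrone to an alkene. The path treated here is the exo one.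

Unless something else is named, barriers are counted from the complex of the two partners and given in electronic energy, in the gas phase, at B3LYP-D3(BJ)/def2-SVP. Throughout, by bond order is meant the Wiberg bond order in the IAO basis. The path has a single stage. The pairs to watch are C1 with C3 and O9 with C8: once 4% of the stretch of the path in which the bonds change lies behind, the electronic energy at B3LYP-D3(BJ)/def2-SVP in the gas phase has come to 3.3 kcal/mol above the complex of the two partners; C1-C3 measures 2.72 Å (bond order 0.07), O9-C8 measures 2.60 Å (0.06). Where does the transition state lie? The transition state comes at 39% of the stretch of the path in which the bonds change. How high does it stand? The calculation gives a 9.9 kcal/mol barrier at B3LYP-D3(BJ)/def2-SVP in the gas phase, in electronic energy, above the complex of the two partners, and beside it stands a 12.6 kcal/mol barrier at ωB97M-V/def2-TZVP//B3LYP-D3(BJ)/def2-SVP in the gas phase, in electronic energy, above the complex of the two partners. What do the two forming bonds measure at the transition state? Once 39% of the stretch of the path in which the bonds change lies behind, the electronic energy at B3LYP-D3(BJ)/def2-SVP in the gas phase has come to 9.9 kcal/mol above the complex of the two partners; C1-C3 measures 2.15 Å (bond order 0.40), O9-C8 measures 2.29 Å (0.25). How far have these bonds changed at that saddle point, taken as a pair? At the transition state the two forming bonds stand, on average, at 32% of their change in bond order; under 40% counts as early and over 60% as late, so it is early; the per cent of the stretch measures something else, the place on the way. Then the four atoms C1, C3, O9 and C8 come up again: once 96% of the stretch of the path in which the bonds change lies behind, the electronic energy at B3LYP-D3(BJ)/def2-SVP in the gas phase has come to 25.9 kcal/mol below the complex of the two partners; C1-C3 measures 1.55 Å (bond order 0.98), O9-C8 measures 1.56 Å (0.84). At 96% of that stretch the path is not yet at its end: the energy there lies 6.8 kcal/mol above the minimum at the product end of the path. The step has a reaction energy of -32.7 kcal/mol at B3LYP-D3(BJ)/def2-SVP in the gas phase, in electronic energy, between the minima at the two ends of the path.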